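Look at what sits on the reacting carbons in `CO[C@@H:7]([CH2:8][CH:5]=[CH2:2])[CH:6]=[CH2:4]>>CO/[CH:7]=[CH:6]/[CH2:4][CH2:2][CH:5]=[CH2:8]`. C7 carries the methoxy group, one hydrogen, a vinyl group made of C6 and C4, and the methylene carbon C8. C8 in turn is joined to C5, and C5 is double-bonded to the terminal methylene carbon C2. Read along the chain, the order is C4, C6, C7, C8, C5, C2: two terminal alkenes held apart by the two saturated carbons C7 and C8. The one heteroatom is the oxygen on C7, and C7 is also the one stereocentre in the molecule.

What has to happen to reach the product? Go through the two structures atom by atom. The terminal carbons C2 and C4 end up bonded to each other: C2-C4 forms. C8-C7 breaks, and that is the one single bond lost. C5-C8 rises to a double bond, and C7-C6 rises to a double bond. C2-C5 drops to a single bond, and C6-C4 drops to a single bond. No hydrogen moves and nothing leaves, so this is a rearrangement of one molecule.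

Now read the product as a chemist planning with it. C2 and C4 are the two methylene groups in the middle of the chain. C8 is the terminal methylene carbon of the vinyl end, paired with C5. C7 has stopped being a stereocentre: it is a doubly bonded carbon that still carries the methoxy group, and the double bond between C7 and C6 is drawn trans. The oxygen, which stood on a saturated carbon in the reactant, now stands directly on an alkene, as an enol ether.

At the saddle point the reacting atoms form a ring of six atoms, in the shape of a boat. How high is the pass to that boat?

Each number in a solvent rests on single points at the gas-phase geometries, in electronic energy at B3LYP-D3(BJ)/def2-SVP, and is set against the gas phase; the barrier is counted from the minimum at the reactant end of the path; up to 0.5 kcal/mol counts as about the same. For this rearrangement the calculation gives a barrier of 36.5 kcal/mol in the gas phase. In acetonitrile the conductor-like model lowers the barrier by 0.4 kcal/mol and SMD lowers it by 0.9 kcal/mol: the first counts as about the same as in the gas phase. In toluene the conductor-like model lowers the barrier by 0.2 kcal/mol and SMD lowers it by 0.5 kcal/mol: both count as about the same as in the gas phase. In the conductor-like model the barrier comes out about the same in acetonitrile and in toluene: 0.2 kcal/mol apart. The charges are IAO charges. The labelled atoms are the carbons C2, C4, C5, C6, C7 and C8 of the chain as drawn, with the methoxy group outside them; at these atoms C2-C4 forms, C8-C7 breaks, C5-C8 rises to a double bond, C7-C6 rises to a double bond, C2-C5 drops to a single bond and C6-C4 drops to a single bond. At the transition state the labelled atoms bear about as much charge, signs aside, as at the reactant end of the path. Take 100 steps computed alike whose labelled atoms bear about as much charge, signs aside, at the transition state: acetonitrile in the conductor-like model lowers the barrier in 54 of them, leaves it about the same in 33 and raises it in 13; this step is among the 33 with about the same barrier; in SMD acetonitrile lowers this step's barrier. On the same geometries the more reliable ωB97M-V/def2-TZVP gives this step a gas-phase barrier of 45.4 kcal/mol.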